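Which bonds have to break and which have to be made when `C[C:10]1=[C:5](C#N)[C@H:8]2[CH2:6][CH2:2][C@@H:3]1[C:7](Cl)=[CH:9]2>>C[c:10]1[cH:3][c:7](Cl)[cH:9][cH:8][c:5]1C#N.[CH2:2]=[CH2:6]` is read from left to right?

Two bonds have to break, C8-C6 and C3-C2, and C2-C6 rises to a double bond.

As drawn, from left to right, this step is a retro-Diels-Alder loss of an alkene from a bicyclooctadiene to an arene.

On the left stands one molecule, `C[C:10]1=[C:5](C#N)[C@@H:8]2[CH:9]=[C:7](Cl)[C@H:3]1[CH2:2][CH2:6]2`, whose bridgeheads C8 and C3 are spanned by three bridges: the two-carbon unit of C6 and C2, the double bond C10-C5, and the double bond C9-C7. On the right stand two molecules: the arene `C[c:10]1[cH:3][c:7](Cl)[cH:9][cH:8][c:5]1C#N`, whose ring is built from C8, C5, C10, C3, C7 and C9, and ethene `[CH2:2]=[CH2:6]`, built from C6 and C2. C5 carries the cyano group, C10 the methyl group and C7 the chlorine; C6 and C2 are methylene ends, and C8, C3 and C9 each bear one hydrogen. In the benzene ring the chlorine stands para to the cyano group, and the methyl group stands ortho to it. C8-C9, C8-C5, C7-C3 and C3-C10 are single bonds on the left and gain double-bond character as bonds of the benzene ring. C9-C7 and C10-C5, drawn double on the left, lose double-bond character as bonds of that ring.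

For both reaction energies the reactant side's energy is taken off the product side's: a difference between the separate, relaxed molecules of the two sides; a single level serves throughout, B3LYP-D3(BJ)/def2-SVP in the gas phase, for geometries and harmonic frequencies too; throughout this class one molecule becomes two. A correction of -5.0 kcal/mol leads from this step's reaction energy of 3.1 kcal/mol in electronic energy to -1.9 kcal/mol with zero-point energy. The correction is a change in zero-point energy, the energy that every vibration keeps even at absolute zero: one molecule ends as two, so some vibrations have turned into free motion, and the product side holds less zero-point energy. Leaving the class aside and counting all 8,144 computed steps in which one molecule becomes two, none larger than 24 non-hydrogen atoms, -3.8 kcal/mol is the median correction, and from -5.0 kcal/mol to -2.4 kcal/mol lie four in five; for a step whose class is not counted, that gives: electronic reaction energy less 3.8 kcal/mol, margin 1.4 kcal/mol. Among 149 counted steps of this class the median correction is -4.4 kcal/mol; -4.9 kcal/mol to -3.6 kcal/mol holds four in five; this step lies under that range. On a further step of the class the estimate of the reaction energy with zero-point energy is its electronic reaction energy less 4.4 kcal/mol, give or take 0.8 kcal/mol, as far as that range reaches from the median; such a margin covers the correction alone and says nothing of how accurate either reaction energy is. On this step, by the count of molecules alone, 3.1 kcal/mol less 3.8 kcal/mol gives -0.7 kcal/mol, 1.2 kcal/mol from the computed -1.9 kcal/mol: inside the count's margin of 1.4 kcal/mol. By the class's median, 3.1 kcal/mol less 4.4 kcal/mol, the estimate for this step is -1.3 kcal/mol: a gap of 0.6 kcal/mol to the computed -1.9 kcal/mol, inside the class's margin of 0.8 kcal/mol; the nearer estimate is the class's; a step beyond the end of the class's range that lies nearer the median can still lie inside the class's margin, which is that range's longer side.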